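Start with the ring: in `CC/[CH:8]=[CH:3]\[CH:4]=[CH2:9].CCOC(=O)[C:6]#[CH:1]>>CCOC(=O)[C:6]1=[CH:1][CH2:9][CH:4]=[CH:3][C@H:8]1CC` the reacting atoms at the saddle point form a ring of six atoms, running C9, C1, C6, C8, C3, C4 and back to C9.

Reading the drawing: C9 is the methylene end of the diene, and C8 is its other end, carrying the ethyl group. C1 is the alkyne carbon with the hydrogen, and C6 is the alkyne carbon carrying the ethyl ester group. Two bonds form, C9-C1 and C8-C6. C3-C8 drops to a single bond, and so does C9-C4, while C4-C3 rises to a double bond. C1-C6, the triple bond of the alkyne, drops to a double bond. In the product the ester group stands on C6 and the ethyl group on the neighbouring C8.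

The step drawn here, read from left to right, is a Diels-Alder reaction with an alkyne as the dienophile. Turning an acyl group about its bond to the alkyne carbon can give more than one saddle point, and only one of them is given here, so its barrier is not shown to be the lowest; in a check of twelve reactions of ester and ketone alkynes (b3lyp-d3bj with def2-svp, three starts each, one group turned) two or three were found, the next about as high as the lowest on ten.

The saddle point and the minima on both sides were optimised at B3LYP-D3(BJ)/def2-SVP. M06-2X/def2-TZVP and PBE0-D3(BJ)/def2-TZVP enter as single points on those geometries. Open questions for me: how high does this saddle point stand above the separated molecules, and how far does that number differ from level to level? And what does the reaction energy come to at each level?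

Convention for these notes: unless the sentence names something else, read every energy as electronic energy at B3LYP-D3(BJ)/def2-SVP in the gas phase and every barrier as measured from the separated molecules.

Shifts before barriers, taking the two single-point levels in turn. Going from B3LYP-D3(BJ)/def2-SVP to M06-2X/def2-TZVP//B3LYP-D3(BJ)/def2-SVP, in electronic energy in the gas phase, raises the barrier, counted from the separated molecules, by 7.0 kcal/mol. Now the other one: going from B3LYP-D3(BJ)/def2-SVP to PBE0-D3(BJ)/def2-TZVP//B3LYP-D3(BJ)/def2-SVP, in electronic energy in the gas phase, raises the barrier, counted from the separated molecules, by 1.2 kcal/mol.

Now the barriers themselves, beginning with the geometry's own level: on the geometries optimised at B3LYP-D3(BJ)/def2-SVP, the saddle point's and those of the minima on both sides, the barrier in electronic energy above the separated molecules in the gas phase comes to 14.9 kcal/mol at B3LYP-D3(BJ)/def2-SVP, 21.9 kcal/mol at M06-2X/def2-TZVP and 16.1 kcal/mol at PBE0-D3(BJ)/def2-TZVP.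

That leaves the two ends of the path, the product against the starting molecules. For the whole step I note a -73.2 kcal/mol reaction energy in electronic energy between the separate, relaxed molecules of the two sides at B3LYP-D3(BJ)/def2-SVP in the gas phase. Beside it stands a -68.1 kcal/mol reaction energy in electronic energy between the separate, relaxed molecules of the two sides at M06-2X/def2-TZVP//B3LYP-D3(BJ)/def2-SVP in the gas phase. The entry that completes these notes is a -75.4 kcal/mol reaction energy in electronic energy between the separate, relaxed molecules of the two sides at PBE0-D3(BJ)/def2-TZVP//B3LYP-D3(BJ)/def2-SVP in the gas phase.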